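What sits around the reacting atoms as drawn? The reaction reads `C(c1cc(C#N)ccc1)(N(C[CH:5]=[CH2:1])c1[c:3]c(N2CCC(N3CCCC3)CC2)cc(C(F)(F)F)c1)=O>>O=C(N1c2cc(C(F)(F)F)cc(N3CCC(N4CCCC4)CC3)[c:3]2[C@H:5]([CH2:1])C1)c1cccc(C#N)c1`. In the reactant, C3 is the radical carbon of an aryl ring, between the ring carbon bearing the amide nitrogen and the ring carbon bearing the piperidine nitrogen. C5 is the internal alkene carbon of the allyl group on that amide nitrogen, and C1 is its terminal methylene.

The step is a closure of a five-membered ring by an aryl radical on an allyl group.

What has to change? C5-C3 forms and C1-C5 falls to a single bond, which places the radical on C1.

The forecaster reasoned that an aryl radical would be very reactive, with its unpaired electron in a sigma orbital of high s character. It thought the new sigma bond much stronger than the pi bond lost, and it expected a strongly exothermic step. The forecaster concluded that the transition state should come early, with a long forming bond and an alkene only slightly stretched. The forecaster assumed that the tether would limit the loss of entropy to a few frozen rotations, and that free energy would add only a little to the intrinsic barrier.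

What do the two changing bonds measure? The reactant has a C1-C5 length of 1.32 Å at the start of the path. The optimised transition state shows C5-C3 at 2.28 Å at the transition state, with a C1-C5 length of 1.35 Å in the transition structure. The guess of 2.32 Å for C5-C3 lay 0.04 Å too long. The product has C5-C3 measuring 1.52 Å at the product end of the path, with C1-C5 measuring 1.49 Å in the path's last minimum.

How high is the step? For the energies, barriers start from the starting minimum, as gas-phase free energy (298 K, 1 atm, low modes treated after Grimme). The origin of the energies and geometries is a neural network potential, OrbMol v2. This step has a barrier of 5.9 kcal/mol. On that height, the blind forecast of 7.0 kcal/mol for the barrier lay 1.1 kcal/mol too high. The path was traced from a single initial conformer.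

Where does the step finish in energy? Here the computation shows a reaction energy that comes to -29.4 kcal/mol between the minima at either end. The potential aims to copy ωB97M-V in def2-TZVPD.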